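`C[N+:2](C)([O-:9])[CH2:7]/[CH:3]=[CH:8]/c1ccccc1Cl`

What is the barrier of the step that makes C8-O9 and breaks C7-N2 in `C[N+:2](C)([O-:9])[CH2:7]/[CH:3]=[CH:8]/c1ccccc1Cl>>C[N:2](C)[O:9][C@H:8](c1ccccc1Cl)[CH:3]=[CH2:7]`? As drawn, from left to right, this step is a [2,3]-Meisenheimer rearrangement of an allylic amine oxide. The reactant is a neutral molecule with two formal charges: N2 carries the positive charge, and O9, bonded only to N2, carries the negative one. N2 also bears two methyl groups and the methylene carbon C7. C7 is bonded to C3, and C3 is joined to C8 by a double bond, drawn trans. C8 bears one hydrogen and a benzene ring, which has a chlorine on the ring carbon adjacent to the point of attachment. In the product, O9 is bonded to C8, C7-N2 is lost, and neither N2 nor O9 carries a formal charge. C3-C7 rises to a double bond and C8-C3 drops to a single bond, making C7 a terminal methylene. C8 is now a stereocentre drawn as a single configuration, bearing hydrogen, the chlorinated ring, O9 and C3. Counted from the reactant at its lowest located minimum: electronic energies, gas phase, geometries from B3LYP-D3(BJ)/def2-SVP throughout. This step's barrier is 8.6 kcal/mol at B3LYP-D3(BJ)/def2-SVP and 12.3 kcal/mol at B3LYP-D3(BJ)/def2-TZVP: it moves by +3.7 kcal/mol. Its class, 33 steps computed alike, has a median of +2.4 kcal/mol for that change, with eight of ten from +1.1 kcal/mol to +3.2 kcal/mol: this step lies over the upper end of that span. The rule to carry over to a next step of this class computed alike: barrier at B3LYP-D3(BJ)/def2-SVP plus the class's median gives the barrier at B3LYP-D3(BJ)/def2-TZVP, within 1.3 kcal/mol for eight of ten or more of the steps counted. With nothing added this step's barriers at B3LYP-D3(BJ)/def2-SVP and at B3LYP-D3(BJ)/def2-TZVP lie 3.7 kcal/mol apart; the class's median added gives a sum of 11.0 kcal/mol, 1.3 kcal/mol away: within the allowance; the allowance is the longer of the span's two sides from the median, so a step beyond the end nearer the median can still lie within the allowance. This step is one of the 33 steps counted. B3LYP-D3(BJ)/def2-TZVP puts this step's barrier too low: on the same geometries ωB97M-V/def2-TZVP gives 20.5 kcal/mol.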